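`CC(C)[N:8]=[N+:6]=[N-:3].C[C:4](C)=[CH2:9]`

Two bonds have to be made here: N8-C9, between the substituted end of the azide and the methylene carbon of the alkene, and N3-C4, between the free end of the azide and the substituted alkene carbon. The drawn structures mark no bond as broken outright. In the same step, N8-N6 drops to a single bond and C9-C4 drops to a single bond. The link between N6 and N3 is drawn as a double bond on both sides of the reaction.

One reactant is isopropyl azide, `CC(C)[N:8]=[N+:6]=[N-:3]`, a chain of three nitrogen atoms in the sequence N8, N6, N3. It is drawn with a formal positive charge on the central N6 and a formal negative charge on the terminal N3. The isopropyl group sits on N8 and is attached through its secondary carbon, which carries two methyl groups and one hydrogen. N6 and N3 bear no substituent.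

The other reactant is isobutene, `C[C:4](C)=[CH2:9]`. Its C4 carries two methyl groups, and its C9 is a methylene end with two hydrogens.

The product, `CC(C)[N:8]1[N:6]=[N:3][C:4](C)(C)[CH2:9]1`, is a neutral ring of five atoms, three of nitrogen and two of carbon, running N8, N6, N3, C4, C9 and back to N8. The isopropyl group stays on N8, which is now bonded to N6, to C9 and to that group. Both methyl groups stay on C4, a ring carbon that is bonded to N3 and C9 and carries no hydrogen. C9 remains a methylene group, now a ring member between N8 and C4.

This reaction's class has a card, which rests on 46 reactions of our own computing; each is, as drawn, a 1,3-dipolar cycloaddition of an azide to an alkene, and has a path that joins its two ends; all of them are computed here along the path that bonds the substituted carbon of the alkene to the terminal nitrogen of the azide, and pair an azide with a 1,1-disubstituted alkene. Energies are electronic energies at ωB97M-V/def2-TZVP//B3LYP-D3(BJ)/def2-SVP in the gas phase; a barrier counts from the separated molecules. The card's median barrier is 19.2 kcal/mol, and eight of ten of its barriers lie between 15.7 kcal/mol and 22.0 kcal/mol. How far such an estimate carries, the members show: left out in turn and given the median of the others, they are missed by 2.5 kcal/mol on the mean; for 33% of them the estimate lies within two kcal/mol. The card's estimate for this reaction, made without it, comes to 19.2 kcal/mol. The calculation gives a barrier of 21.9 kcal/mol. That lies at the upper edge of the span of the card's middle eight tenths. At 2.7 kcal/mol too low, the estimate's miss is about as large as the card's mean error of 2.5 kcal/mol. At the saddle point, N8-C9 measures 2.02 Å to 2.18 Å in eight of ten of the card's reactions, 2.12 Å by the card's estimate and 2.15 Å in the calculation; N3-C4 measures 2.14 Å to 2.28 Å in eight of ten of the card's reactions, 2.19 Å by the card's estimate and 2.17 Å in the calculation. As judged by how far its bonds have changed, the saddle point is early.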